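Student: What changes in `c12ccncc1S(=O)(N(C)[C@@H:7](C)N2)=O.C1([N:4](C(c2ccccc21)=O)[O:9])=O>>c1c2c(N[C:7](N(S2(=O)=O)C)C)ccn1.c12ccccc2C([N:4]([OH:9])C1=O)=O`, and how high is the barrier?

Tutor: Take the bonds first. C7-H7 breaks and H7-O9 forms, so H7 is bonded to C7 in the substrate and to O9 in the product. As drawn, the step is a hydrogen atom transfer to the phthalimide N-oxyl radical.

Now look at the groups around those atoms. The substrate has a six-membered ring holding a sulfonyl group and two nitrogens, and that ring is fused to a pyridine ring. One of the two nitrogens carries a methyl group and the sulfonyl group; the other carries a hydrogen and the pyridine ring. C7 lies between these nitrogens and carries a methyl group of its own. In the phthalimide oxyl, N4 stands between two carbonyl groups and carries O9.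

So there are questions to ask. N4-O9 is drawn single on both sides: how long is it in each structure? How long are the two bonds to H7 at the transition state? How high is the barrier?

Begin with the reactant side. The calculation returns C7-H7 at 1.10 Å at the start of the path, with N4-O9 of length 1.25 Å in the path's first minimum. Next, the saddle point: its geometry has 1.27 Å for H7-O9 and 1.30 Å for C7-H7 at the saddle, with N4-O9 measuring 1.32 Å at the saddle. On the other side we find H7-O9 of length 0.98 Å at the product end, with an N4-O9 length of 1.36 Å at the product end of the path.

Now for the energies. The scale is gas-phase electronic energy, from the complex of the two partners. A neural network potential named OrbMol v2 gave both geometries and energies. The potential imitates ωB97M-V/def2-TZVPD. A small network taught on like steps at the potential's target DFT level corrected each electronic energy. For this hydrogen transfer, the calculation returns an activation barrier of 21.2 kcal/mol. And how do the two sides compare? The step comes with a reaction energy of 4.5 kcal/mol from the first minimum to the last, with the products together as one complex. The barrier counts from one conformer and arrangement of the partners, and a lower one is not ruled out. The electronic energies contain no zero-point energy, while a hydrogen moves in this step. Not drawn is a hydrogen bond at the end, from the former H7 to a sulfonyl oxygen (three bonds from C7).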